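Question: for the step `C[C:6]1=[CH:9][C@H:1](C(F)F)[O:8]1>>C[C:6](/[CH:9]=[CH:1]/C(F)F)=[O:8]`, what does the transition state look like, and how high is the barrier?

O8-C1 breaks, O8-C6 rises to a double bond, C9-C1 rises to a double bond, and C6-C9 drops to a single bond. No pair of atoms that is unbonded in the reactant becomes bonded in the product. The reactant is a four-membered ring of C6, C9, C1 and O8. C6 carries a methyl group, C9 a hydrogen, and C1 a hydrogen and a difluoromethyl group. C1 is drawn as a stereocentre in the reactant and as an alkene carbon in the product, where C9-C1 is drawn trans and C6 is the carbonyl carbon of a methyl ketone.

The step drawn here, read from left to right, is a four-electron ring opening of a 2H-oxete.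

Four things are open: how long the breaking bond is at the saddle point, how far each of the four bonds has moved there, what happens to the charges at the two ends of the breaking bond, and where the saddle point lies between the two ends of the path.

By bond order is meant the Wiberg bond order in the IAO basis, by charge the IAO charge, at B3LYP-D3(BJ)/def2-SVP.

The breaking bond comes first. The path begins with O8-C1 measuring 1.46 Å at the reactant end of the path and passes through O8-C1 measuring 1.96 Å at the transition state. The same structure has O8-C1 with a bond order of 0.54, and O8-C1 has made 43% of its change in bond order. What of the three bonds that remain between the ring atoms? The calculation finds O8-C6 with a bond order of 1.36, C9-C1 with a bond order of 1.29 and C6-C9 with a bond order of 1.45.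

Does charge move onto the oxygen as the ring opens? The computed values are -0.38 e on O8 at the reactant end of the path and -0.43 e on O8 at the transition state. At the other end of the breaking bond stand 0.09 e on C1 at the reactant end of the path and 0.05 e on C1 at the transition state.

Where on the path does this structure stand? This is a central transition state, and along the path the bonds change in one stage.

That leaves the energy. Barriers are counted from the reactant at its lowest located minimum; unless something else is named they are given in free energy (harmonic, 1 atm), in the gas phase, at M06-2X/def2-TZVP//B3LYP-D3(BJ)/def2-SVP. How much does the height of the barrier depend on the functional and basis set? In the calculation, the barrier in free energy (harmonic, 1 atm) above the reactant at its lowest located minimum in the gas phase, always with the saddle point and the minima on both sides as optimised at B3LYP-D3(BJ)/def2-SVP, comes to 26.3 kcal/mol at B3LYP-D3(BJ)/def2-SVP, 25.8 kcal/mol at B3LYP-D3(BJ)/6-31G(d), 32.1 kcal/mol at M06-2X/6-311+G(d,p), 29.4 kcal/mol at ωB97M-V/def2-TZVP and 32.4 kcal/mol at M06-2X/def2-TZVP.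

Does a polar continuum medium alter the picture? Going from the gas phase to the SMD (solvation model based on density) continuum model of acetonitrile at B3LYP-D3(BJ)/def2-SVP, in electronic energy, moves the barrier, counted from the reactant at its lowest located minimum, by 0.4 kcal/mol, which counts as about the same.

Where does the step end? The open-chain ketone lies at a -23.0 kcal/mol reaction energy in free energy (harmonic, 1 atm) between the separate, relaxed molecules of the two sides at M06-2X/def2-TZVP//B3LYP-D3(BJ)/def2-SVP in the gas phase.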